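Student: How close can somebody get to the barrier and the transition state of this fragmentation by looking at nothing but the drawn structures?

Start with what the forecaster could see. It had the reactant `C[C:7](=[CH2:1])[N+:8]([O-:9])=[CH2:5]` and the two products, `C[C:7]#[CH:1]` and `[OH:9][N:8]=[CH2:5]`. It also had the list of bonds that change, and it knew which kind of barrier was asked for. It had no energy, no distance and no bond order from any calculation.

The drawn structures themselves say a good deal. C7 carries a methyl group, is doubly bonded to C1 and is singly bonded to N8. N8 bears a formal positive charge and O9 a formal negative one. H1 sits on C1. In the step O9-H1 forms, C1-H1 breaks and C7-N8 breaks. The reacting atoms H1, C1, C7, N8 and O9 make up a ring of five atoms at the transition state.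

From there the forecaster reasoned as follows. It thought that the negatively charged oxygen would be a willing acceptor for the hydrogen. That should ease the removal of a vinylic hydrogen that it judged poorly acidic. The forecaster assumed that the methyl group would play only a small role. It expected the main cost to be geometric, because the carbon fragment would have to bend toward linearity while the ring is still closed. The forecaster judged a transfer through five atoms to be less comfortable than one through six. It also reasoned that cleaving the carbon-nitrogen bond and building a triple bond would demand reorganisation, so it expected a barrier of corresponding height. Yet it expected that barrier to lie below the one of a purely hydrocarbon analogue. For the geometry, the forecaster pictured the carbon-nitrogen bond as stretched beyond its starting value but still partly intact. The new bond to oxygen should be partly made and longer than in the oxime. It thought that hydrogen transfer and scission would run roughly synchronously, so it expected a central transition state.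

Now the calculation, beginning with the geometry. The new bond to hydrogen ends as an O9-H1 distance of 0.97 Å at the product end of the path, and the optimised saddle point has an O9-H1 distance of 1.14 Å at the transition state. The forecast of 1.30 Å for O9-H1 came out 0.16 Å too long. The bond that links the two fragments starts with a C7-N8 distance of 1.48 Å at the reactant end of the path and shows a C7-N8 distance of 2.08 Å at the transition state. For this second distance, the forecast of 1.95 Å for C7-N8 came out 0.13 Å too short, which counts as a hit. The third bond of the ring goes from a C1-H1 distance of 1.09 Å at the reactant end of the path to a C1-H1 distance of 1.49 Å at the transition state.

The next question is how far each bond has come. One convention is needed here: by bond order is meant the Wiberg bond order in the IAO basis, by charge the IAO charge, at B3LYP-D3(BJ)/def2-SVP. On that scale O9-H1 stands at 66% of its change in bond order at the transition state, and C7-N8 stands at 66% of its change in bond order. Likewise C1-H1 stands at 67% of its change in bond order. The computed path adds that along the path the bonds change in one stage. As to where the saddle point lies, the blind forecast that the transition state would be central does not hold: the saddle point is late.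

What remains is the height of the climb. The convention for the energies comes with it: the level is ωB97M-V/def2-TZVP//B3LYP-D3(BJ)/def2-SVP in the gas phase and the energies are given in electronic energy, unless something else is named; a barrier is counted from the minimum at the reactant end of the path. The two products lie at a reaction energy in electronic energy between the minima at the two ends of the path at ωB97M-V/def2-TZVP//B3LYP-D3(BJ)/def2-SVP in the gas phase that comes to 18.8 kcal/mol. Two other functionals can be set beside this, namely a barrier in electronic energy above the minimum at the reactant end of the path at B3LYP-D3(BJ)/def2-SVP in the gas phase that comes to 44.3 kcal/mol and a barrier in electronic energy above the minimum at the reactant end of the path at M06-2X/def2-TZVP//B3LYP-D3(BJ)/def2-SVP in the gas phase that comes to 45.9 kcal/mol. The value to be judged is a barrier in electronic energy above the minimum at the reactant end of the path at ωB97M-V/def2-TZVP//B3LYP-D3(BJ)/def2-SVP in the gas phase that comes to 45.3 kcal/mol. On the energy, then, the blind forecast of 40.0 kcal/mol for the barrier in electronic energy above the minimum at the reactant end of the path at ωB97M-V/def2-TZVP//B3LYP-D3(BJ)/def2-SVP in the gas phase came out 5.3 kcal/mol too low.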